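The structure under study is `[n:5]1[n:2]([c:4]([CH2:3]c2cccnc2)nn1)-[c:7]1[c:8](c(cc[cH:9]1)Cl)[Cl:1]`. The walk begins at the pyridine ring, which is attached at a carbon separated from its ring nitrogen by a further carbon. From that ring, a methylene group leads to a tetrazole ring, with H3 as a methylene hydrogen. The tetrazole ring carries a benzene ring on N2, and that benzene ring has chlorine atoms on neighbouring carbons. OrbMol v2 (a neural network potential) provided energies and geometries. The moving part is the N2-C7 bond, the single link between the tetrazole and benzene rings. The step is a biaryl-type turn through the plane. Around N2-C7, N5 is bare, C4 bears a methylene carbon, C9 bears a hydrogen and C8 bears a chlorine. These four neighbours are the atoms to follow.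

The drawing gives connections alone and leaves several matters open. Which atoms of the tetrazole ring line up with which atoms of the benzene ring as the rings pass through the plane? How far does the twist between the rings travel? How tight do the contacts become on each side of the axis? Does the axis bond stretch, and does the angle at N2 open? How much energy does the passage take, and do the start and the end differ?

The turn is followed through its three points. The twist of one ring against the other moves from about 70° through 0° in the transition state to about 75°. At the transition state the torsion C4-N2-C7-C8 comes to 180°. In the flat form C4 lines up with C9, and N5 with C8. At the transition state, where C4 meets C9, H3···H9 is down to 1.97 Å. Where N5 passes C8, the nearest approach is N5···Cl1 at 2.81 Å. The potential imitates ωB97M-V/def2-TZVPD. The axis bond and the angle beside it are read at the same three points. N2-C7 is 1.42 Å at the start, 1.43 Å in the transition structure and 1.42 Å at the end. The angle N5-N2-C7 passes from 122° at the start to 121° at the saddle point and to 123° at the end. The energies complete the walk. The scale is gas-phase electronic energy, from the starting form. Passage through the saddle point requires a 13.8 kcal/mol barrier. The path began from a single initial conformer. The end minus the start is 0.3 kcal/mol, too little to call one the lower. The passage with C4 facing C8 was not computed.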